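Which bonds change in this step, and how far does its barrier depend on the kind of calculation?

Start from what the drawing puts on and next to the reacting atoms: `C[C:4](C[C:9](=O)[O:6]N)=[O:8]>>C[C@@:4]1([O:6]N)C[C:9](=O)[O:8]1`. Two carbon-oxygen bonds form, a carbon-oxygen bond breaks and a carbon-oxygen double bond becomes a single bond: this pattern the step shares with the other members of its class, steps that start from one molecule, all from two public data sets, all recomputed alike. For the class it counts which bonds change and which of them share an atom, nothing else in the molecule; no member has more than 10 non-hydrogen atoms.

The reactant is an open chain. C4 is a ketone carbon: it carries a methyl group, a methylene group and the double bond to O8. That methylene group links C4 to C9, an acyl carbon that bears a doubly bonded oxygen of its own and the single bond to O6. O6 is the ester oxygen, and its other neighbour is the nitrogen of an amino group.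

In the step, C9-O6 breaks and C4-O6 forms. C9-O8 forms as well, and C4-O8 drops to a single bond. At the saddle point the reacting atoms C4, O6, C9 and O8 form a ring of four atoms.

The product is a four-membered ring of C4, the methylene carbon, C9 and O8, with O8 as the bridge between C4 and C9. C4 is now a stereocentre as drawn, with single bonds to O8, O6, the methyl group and the ring methylene carbon. C9 now bears O8 beside its doubly bonded oxygen.

Both barriers are electronic energies in the gas phase, counted from the minimum at the reactant end of the path, on geometries from B3LYP-D3(BJ)/def2-SVP. Between B3LYP/def2-SVP and B3LYP-D3(BJ)/def2-SVP this step's barrier moves by -1.1 kcal/mol: from 62.2 kcal/mol to 61.1 kcal/mol. Its class, 72 steps computed alike, has a median of -0.2 kcal/mol for that change, with eight of ten from -0.8 kcal/mol to +0.4 kcal/mol: this step lies under the lower end of that span. A small median move, -0.2 kcal/mol: the allowance is what to mind; the barrier at B3LYP-D3(BJ)/def2-SVP of a next step computed alike is estimated by its barrier at B3LYP/def2-SVP with the class's median added, give or take 0.6 kcal/mol: of the steps counted, eight of ten or more bear that out. With nothing added this step's barriers at B3LYP/def2-SVP and at B3LYP-D3(BJ)/def2-SVP lie 1.1 kcal/mol apart; once the median is added the distance is 0.9 kcal/mol (the sum: 62.0 kcal/mol): outside the allowance. The 72 steps counted include this step.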